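`O=[C:4]([N:6]=[N+:1]=[N-:2])[C:8]1(c2ccco2)CC1>>[N:2]#[N:1].O=[C:4]=[N:6][C:8]1(c2ccco2)CC1`

`COC[C:8]1([C:4](=O)[N:6]=[N+:1]=[N-:2])CC1>>COC[C:8]1([N:6]=[C:4]=O)CC1.[N:1]#[N:2]`

The two reactions drawn here belong to one class: read from left to right, each is a Curtius rearrangement.

One group is swapped between these two acyl azides: the 2-furyl member carries a furan ring where the methoxymethyl member carries an open chain. Each molecule is built on a cyclopropane, a three-membered carbon ring. One ring carbon, C8, holds two substituents: the swapped group and the acyl azide. In the acyl azide, the carbonyl carbon C4 is bonded to C8, to its oxygen and to N6, the start of the azide chain N6, N1, N2. The furan is a five-membered ring of four carbons and one oxygen, attached through the carbon next to that oxygen. The methoxymethyl group is a methylene carbon bearing a methoxy group. In both reactions, the C8-N6 bond forms, while the C8-C4 and N6-N1 bonds break. The C4-N6 bond rises to a double bond, and the N1-N2 bond to a triple bond. The swapped group sits directly on C8, an atom that gains one bond and loses another, and it stays there. The products are dinitrogen, made of N1 and N2, and an isocyanate whose N6 is bonded to C8.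

Every barrier below is computed at B3LYP-D3(BJ)/def2-SVP in the gas phase; one set of geometries, from B3LYP-D3(BJ)/def2-SVP, serves both kinds of energy, and the harmonic frequencies come from there too; two barriers that lie 1.0 kcal/mol or less apart count as too close to call; the zero of both barriers is the reactant at its lowest located minimum; the free energies are for 298.15 K, each molecule taken as an ideal gas at 1 atm.

For the 2-furyl member the barrier in electronic energy is 38.7 kcal/mol, for the methoxymethyl member it is 41.2 kcal/mol, a gap of 2.5 kcal/mol with the 2-furyl member as the lower.

In free energy the barrier is 34.6 kcal/mol for the 2-furyl member and 37.4 kcal/mol for the methoxymethyl member; the 2-furyl member's is the lower by 2.8 kcal/mol.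

Between electronic energy and free energy the two barriers move by -4.1 kcal/mol (the 2-furyl member) and -3.8 kcal/mol (the methoxymethyl member); the methoxymethyl member's barrier less the 2-furyl member's makes a gap of +2.5 kcal/mol before the change and of +2.8 kcal/mol after, a move of 0.3 kcal/mol.

For the 297 pairs counted in this class, which 203 reactions make up, the median size of a barrier's move is 3.7 kcal/mol, that of a gap's move 0.4 kcal/mol; 0.6 kcal/mol or less holds for eight of ten gaps; of the 146 pairs whose gap is called in electronic energy, the order is kept in free energy by 126, turned round by none and too close to call for 20; this pair is among those counted.

Should a further pair of this class come up, take the gap in electronic energy as the estimate of the gap in free energy, usually to within 0.6 kcal/mol; a barrier by itself moves by 3.7 kcal/mol in the median, at least twice as far as a gap (0.4 kcal/mol); how true the harmonic treatment is lies outside these numbers.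

The gap of this pair moves by 0.3 kcal/mol, which lies within the 0.6 kcal/mol of eight in ten; and the order stands: the lower barrier is the 2-furyl member's in electronic energy and in free energy.

How often such an estimate holds was counted on some computed cases of the class; for further cases it may hold less often.

Outside that comparison, on the same geometries, the more reliable ωB97M-V/def2-TZVP gives electronic barriers of 31.2 kcal/mol for the 2-furyl member and 32.3 kcal/mol for the methoxymethyl member.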